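Look at the two ends of this chain, `O=[C:9]=[CH:8]/[CH:5]=[CH:7]\[CH:1]=[CH:2]/Cl`. At one end stands C9, the ketene carbon, doubly bonded to oxygen and to C8. At the other end stands C2, which carries the chlorine and one hydrogen. Between them run C8, C5, C7 and C1, each with a single hydrogen of its own. So the chlorine sits directly on one of the two chain ends, and the oxygen sits directly on the other.

Here is the step as drawn: `O=[C:9]=[CH:8]/[CH:5]=[CH:7]\[CH:1]=[CH:2]/Cl>>O=[C:9]1[CH:8]=[CH:5][CH:7]=[CH:1][C@H:2]1Cl`.

As drawn, from left to right, this step is a six-electron ring closure of a dienylketene to a cyclohexa-2,4-dienone.

What has to change? One bond forms: C9-C2. No bond breaks as drawn. The product is a six-membered ring. The rest is a shift of double bonds along the chain. C8-C5 and C7-C1 each rise to a double bond. C9-C8, C5-C7 and C1-C2 each drop to a single bond. In the product, C2 keeps its chlorine and its hydrogen and is bonded to C9, now the carbonyl carbon of the ring.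

That leaves you with some open questions. How far has C9-C2 come at the saddle point? Does the shift along the chain keep pace with it? Where between reactant and product does the saddle point lie, and how high is it?

By bond order is meant the Wiberg bond order in the IAO basis, by charge the IAO charge, at B3LYP-D3(BJ)/def2-SVP.

Take the forming bond. The optimised structure has C9-C2 at 2.21 Å at the transition state, and the path ends with C9-C2 at 1.54 Å at the product end of the path. In terms of electrons shared, the saddle point shows a bond order of 0.32 for C9-C2 at the transition state. C9-C2 has covered 32% of the way to its product bond order.

And the chain? The two bonds that end as double bonds stand at a bond order of 1.35 for C8-C5 and a bond order of 1.35 for C7-C1. The three that end as single bonds stand at a bond order of 1.39 for C9-C8, a bond order of 1.47 for C5-C7 and a bond order of 1.47 for C1-C2.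

So where are you on the path? This is an early transition state, and the path runs in one stage.

Now the energy. What follows is electronic energy at ωB97M-V/def2-TZVP on geometries from B3LYP-D3(BJ)/def2-SVP in the gas phase wherever nothing else is named, with each barrier counted from the minimum at the reactant end of the path. The climb to the saddle point comes out as a 19.3 kcal/mol barrier in electronic energy above the minimum at the reactant end of the path at ωB97M-V/def2-TZVP//B3LYP-D3(BJ)/def2-SVP in the gas phase.

And where does the step end? The closed ring comes in at a -24.3 kcal/mol reaction energy in electronic energy between the minima at the two ends of the path at ωB97M-V/def2-TZVP//B3LYP-D3(BJ)/def2-SVP in the gas phase.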